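`[Pd+:2](<-[P:3](C)(C(C)(C)C)C(C)(C)C)(<-[OH:4][B-:1]([c:5]1cccs1)(O)O)[c:6]1c(/C=C2\SC(N(Cc3ccc([N+](=O)[O-])cc3)C2=O)=O)sc(n1)N1CCCCC1`

Next to the metal we read a phosphorus donor, a thiazole ring held through C6, the oxygen O4 of a boronate, and a thiophene ring at C5. We put the step on the board: `[Pd+:2](<-[P:3](C)(C(C)(C)C)C(C)(C)C)(<-[OH:4][B-:1]([c:5]1cccs1)(O)O)[c:6]1c(/C=C2\SC(N(Cc3ccc([N+](=O)[O-])cc3)C2=O)=O)sc(n1)N1CCCCC1>>[Pd:2](<-[P:3](C(C)(C)C)(C)C(C)(C)C)(<-[OH:4][B:1](O)O)([c:6]1c(sc(n1)N1CCCCC1)/C=C1\SC(N(Cc2ccc([N+]([O-])=O)cc2)C1=O)=O)[c:5]1sccc1` The phosphine is di-tert-butylmethylphosphine, bound through P3. Pd2 carries a positive charge and B1 a negative charge, and B1 also holds two hydroxyl groups. At the start C5 is bound to B1 and already reaches the fourth site on Pd2. That makes a four-membered ring of Pd2, O4, B1 and C5. Away from the metal, the thiazole ring carries a piperidine ring and an exocyclic alkene leading to a thiazolidinedione, with a nitrobenzyl group on its nitrogen. Our attention stays on the palladium end. Pd2-C5 forms and C5-B1 breaks. What happens here is a transmetalation from a bound boronate. We take our numbers from a single source. Behind both energies and geometries stands OrbMol v2, a neural network potential.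

The forecaster took C5 to be touching Pd2 already, with the four-membered ring assembled, and reasoned that most of the organisational cost had been paid. What remained, in its view, was a slide of palladium from the pi face of the thiophene towards the sigma position at C5. It judged the thienyl group an electron-rich nucleophile and the bond between carbon and boron weak and polarised towards C5, and it took the transfer to be easy, with ring strain and the tert-butyl groups near C5 exacting a small price. At the saddle it pictured C5 bridging, with the forming bond well advanced and the breaking bond moderately stretched. It called the step clearly downhill, as the charge separation between cationic metal and anionic boron collapsed in the gas phase, a strong sigma bond formed between metal and carbon, and boron regained a neutral planar geometry while staying weakly held through O4. The only debit it entered was the small cost of two strongly donating carbons ending up next to each other on the metal.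

Now we turn to the calculation. The potential stands in for ωB97M-V/def2-TZVPD. We begin with the energies. Barriers count from the starting minimum, as gas-phase electronic energy, if nothing else is said. We find a saddle point 7.5 kcal/mol above the start in electronic energy. One initial conformer underlies the barrier. On the barrier in electronic energy the forecaster named 7.0 kcal/mol, which is 0.5 kcal/mol too low. Thermal terms give 7.0 kcal/mol as the free energy of activation at 298 K (low modes after Grimme). The end lies 8.5 kcal/mol below the start in electronic energy. The free energy of the step at 298 K comes to -8.2 kcal/mol. The guess for end minus start in electronic energy, -20.0 kcal/mol, lay 11.5 kcal/mol too low. From the finish we read a barrier of 16.0 kcal/mol in electronic energy for the way back.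

Next we sketch the top itself. Where do the groups on the metal sit? At the top C5 stands opposite P3, and O4 opposite C6. How far has the new bond travelled? At the outset Pd2-C5 is 2.38 Å, at the top 2.15 Å, at the finish 2.06 Å. On the forming bond at the saddle point the forecaster named 2.20 Å, which is 0.05 Å too long. And the old bond to boron? C5-B1 passes from 1.67 Å at the outset to 1.99 Å at the top. For the breaking bond at the saddle point the guess stood at 1.90 Å, 0.09 Å too short. We add the remaining distances and angles to the board. Pd2-C6 is 1.97 Å at the outset, 1.97 Å at the top and 1.96 Å at the finish. Pd2-O4 is 2.12 Å at the outset and 2.15 Å at the top. The angle Pd2-C5-B1 is 86° at the outset and 81° at the top. At the outset the angle C6-Pd2-O4 is 170°, at the top 168°, at the finish 171°. The total of the angles between the oxygens at B1 is 330° at the outset, 343° at the top and 360° at the finish. Our board holds this single step. The remaining steps of the cycle were not calculated.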